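`C[C@H:2](c1cc(C(F)(F)F)cc(C(F)(F)F)c1)[N:6]([C:3]([c:4]1occ[cH:1]1)=[O:5])[CH2:7]c1cnccc1-c1ccccc1`

A student asks how much energy it takes to swing the amide about C3-N6 in this molecule. Start at the far end, at the phenyl ring. It sits on a pyridine ring, and the neighbouring ring carbon carries the methylene C7, which is bonded to N6. The nitrogen's second arm, C2, holds a methyl and a phenyl ring bearing trifluoromethyl groups. The third bond from N6 goes to C3, which carries O5 and, through C4, the furan ring. That bond, C3-N6, is the moving part. No bond forms or breaks: this is a turn about the bond from carbon to nitrogen of a tertiary amide. C2 and C7 trade places: C2 is on the side of O5 at the start, C7 at the end. The source of both geometries and energies is OrbMol v2, a neural network potential.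

The forecaster saw the drawing, the type of step and a note on the start, and no number. The forecaster noted that C3-N6 joined a carbonyl to a fully substituted nitrogen, whose lone pair gave the bond partial double-bond character that rotation had to break. In the gas phase nothing polar surrounded the charge-separated ground state to stabilise it, which the forecaster mistook for a reason that a plain dialkyl amide would be fairly costly; in fact that lack lowers an amide's rotation barrier. Several features then pulled the estimate down: the electron-rich furan competed with the nitrogen in donating to the carbonyl, and the crowding from C2 and the arm on C7 strained the planar ground state, with partial relief at the twisted saddle as the nitrogen pyramidalised. The electron-poor aryl group on C2 was judged to reduce nitrogen donation only a little, as it was not directly attached. The forecaster took the start, with branched C2 beside O5 and the smaller C7 facing the furan, as a good minimum that did not shrink the barrier through strain. The lost overlap was then expected to stretch the axis towards a single bond to a pyramidal nitrogen.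

The measure is gas-phase electronic energy, from the starting minimum. The calculation finds a saddle point 14.8 kcal/mol above the start. The barrier comes from a single starting conformer. The guess of 15.0 kcal/mol for the barrier turned out 0.2 kcal/mol too high. End minus start is 0.1 kcal/mol, too little to call one the lower. OrbMol v2 was trained to match ωB97M-V with def2-TZVPD. At the saddle point the torsion angle O5-C3-N6-C2 comes to 76°; it is about 5° at the start and about 160° at the end. At the start the torsion angle O5-C3-N6-C7 is about -160°, at the saddle point -75°, at the end about -15°. At the transition state both groups on N6 lean toward O5, one on each face of the carbonyl plane. At the start C3-N6 is 1.37 Å, at the transition state 1.42 Å, at the end 1.37 Å. For the axis at the saddle point the guess was 1.44 Å, 0.02 Å too long. At the transition state the total of the bond angles around N6 comes to about 355°; it is 358° at the start and 360° at the end. C3-C4 turns as well on the way. At the start the tilt about C3-C4, counted from flat, is about 25°, at the transition state about 0°, at the end about 30°. At the start C3-C4 is 1.49 Å, at the transition state 1.47 Å, at the end 1.49 Å. Only one of the two ways over the top was computed.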